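In `c1cc([C:8]([CH2:9][O:7][CH:6]=[CH2:3])=[CH2:5])co1`, the atom C8 carries a furan ring. The furan ring has five atoms, four carbons and one oxygen, and its link to C8 runs through a ring carbon that has no bond to the ring oxygen. C8 also bears two further carbons: the terminal methylene carbon C5, held by a double bond, and the methylene carbon C9, held by a single bond. C9 is bonded to the ether oxygen O7. On its other side O7 is bonded to C6, which carries one hydrogen and is doubly bonded to the terminal methylene carbon C3. The chain C3, C6, O7, C9, C8, C5 therefore holds six atoms, with a carbon-carbon double bond at each end. The furan ring on C8 is the one substituent on this chain: C3, C5, C6 and C9 carry hydrogen alone besides their chain neighbours.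

In the reaction, the two ends of the chain join and the chain opens at the ether oxygen: C3-C5 forms and O7-C9 breaks. In the same step, C6-O7 rises to a double bond, C9-C8 rises to a double bond, C3-C6 drops to a single bond and C8-C5 drops to a single bond. At the transition state, the reacting atoms form a ring of six atoms, in a boat shape.

The product is the open-chain aldehyde `c1cc([C:8](=[CH2:9])[CH2:5][CH2:3][CH:6]=[O:7])co1`. C6 and O7 make up its aldehyde group, and C3 and C5 are now two neighbouring methylene carbons that link C6 to C8. C8 keeps the furan ring and stands between C5 and C9, which is now a terminal methylene carbon. The furan ring is drawn the same in both structures.

As drawn, this reaction is a Claisen-type [3,3]-sigmatropic rearrangement of an allyl vinyl or allyl aryl ether, sulfide or amine; a card of that class is counted over 54 such reactions that we have computed ourselves, each with a path that joins its two ends; all of them are computed here along the path that passes through a boat-shaped saddle point, and start from a 5-substituted allyl vinyl ether. The level is ωB97M-V/def2-TZVP//B3LYP-D3(BJ)/def2-SVP in the gas phase, the energies are electronic, and a barrier counts from the minimum at the reactant end of the path. From 33.5 kcal/mol to 37.6 kcal/mol run the middle eight tenths of the card's barriers; the median of all is 35.9 kcal/mol. With each member left out in turn, the median of the others misses its barrier by 1.3 kcal/mol on the mean and comes within two kcal/mol for 83% of them. Made without this reaction, the estimate is 35.8 kcal/mol. Computed for this reaction itself, the barrier is 36.0 kcal/mol. Against the card's middle eight tenths this barrier lies inside the span. The estimate came out 0.2 kcal/mol too low, a miss smaller than the card's mean error of 1.3 kcal/mol. At the saddle point, C3-C5: between 2.31 Å and 2.43 Å in eight of ten of the card's reactions, 2.38 Å by the card's estimate, 2.37 Å in the calculation; O7-C9: between 1.87 Å and 1.97 Å in eight of ten of the card's reactions, 1.94 Å by the card's estimate, 1.94 Å in the calculation. The saddle point is central, judged by how far the bond changes have come.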